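Which groups sit on or next to the reacting atoms of `C[C:5](/[CH:2]=[N:3]/c1cccc(C#N)c1)=[N+:1]=[N-:7]>>C[c:5]1[cH:2][n:3](-c2cccc(C#N)c2)[n:7][n:1]1`? C5 carries a methyl group, C2 carries one hydrogen and nothing else, and N3 carries a phenyl ring with a cyano group meta to the ring carbon attached to N3. N1 and N7 carry no substituent. N1 bears a formal positive charge and N7 a formal negative charge, and these two nitrogens make up the diazo group on C5.

How are these atoms linked in the reactant? They form one open line of five atoms: N7, N1, C5, C2, N3. The methyl group branches from the line at C5. The aryl group stands on N3 at one end of the line, and the bare N7 stands at the other end. The imine double bond joins C2 and N3.

As drawn, from left to right, this step is a ring closure of an alpha-diazoimine to a 1,2,3-triazole.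

Which bond is new? N3-N7 forms, and it joins the two ends of the line. It is the one bond that forms in this step. No bond breaks, as each pair of atoms joined in the reactant is still joined in the product.

What does the new bond make? The product `Cc1cn(-c2cccc(C#N)c2)nn1` holds a ring of five atoms, three of them nitrogen and two of them carbon, and it carries no formal charges.

What happens to the bonds already in the line? Take a drawing of the product ring with its double bonds written out. In that drawing, C2-C5, a single bond in the reactant, rises to a double bond. N3-C2, a double bond in the reactant, drops to a single bond, and so does C5-N1. N1-N7 remains the link between the two nitrogens of the former diazo group.

Where do the groups end up? The methyl group stays on C5, which now has N1 and C2 as its ring neighbours. The hydrogen stays on C2, between C5 and N3. The aryl group stays on N3, which now has C2 and N7 as its ring neighbours. The cyano group stays meta on the phenyl ring, and nothing in that ring changes its connections.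

A bond's progress is the share made of its change in Wiberg bond order from end to end of the path; the energies, electronic, in the gas phase, at B3LYP-D3(BJ)/def2-SVP, count from the minimum at the reactant end of the path. 7.0 kcal/mol is the barrier, -19.3 kcal/mol the reaction energy. The saddle point in numbers: N3-N7 2.27 Å (bond order 0.31). The 54 steps of its class, computed alike, have a median of 20% for how far the forming bond has come at the saddle point, and eight of ten lie between 16% and 23%; here it is 21%: this step lies inside that span. Of these steps the half with a reaction energy of -22.4 kcal/mol or under has its saddle points at a median of 19%, the other half at 21%: in this class the bonds have come less far at the saddle points of the more downhill steps; this step is of the less downhill half. Three classes, computed alike and ordered by their median reaction energies, each with that median and, behind it, the median of how far the bonds have come at its saddle points: 166 steps of the kind a 1,3-dipolar cycloaddition of a nitrile ylide to an alkene: -61.9 kcal/mol, 23%; this step's own class, 54 steps: -22.4 kcal/mol, 20%; 71 steps of the kind a 1,3-dipolar cycloaddition of nitrous oxide to an alkene: +0.9 kcal/mol, 42%. In this step's class the bonds have come within 4 points of the class's median in eight of ten or more of the steps: so much to allow for on a next step of the class; less far the more downhill that next step is. At the more reliable ωB97M-V/def2-TZVP the median reaction energy for the 1,3-dipolar cycloaddition of a nitrile ylide to an alkene would be about -70 kcal/mol in place of -61.9 kcal/mol. At ωB97M-V/def2-TZVP the median reaction energy for the 1,3-dipolar cycloaddition of nitrous oxide to an alkene would be about -5 kcal/mol in place of +0.9 kcal/mol, so over half of the steps counted for it are downhill, not uphill.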